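A: The first reaction is `O[C:6](CC[N:1]=[CH2:3])([OH:12])[NH2:4]>>O[C:6](CC[N:1]([CH3:3])[NH2:4])=[O:12]`. N1 is the imine nitrogen, joined by a double bond to C3 and by a single bond to a two-carbon chain. C3 is the methylene end of that imine, a terminal carbon with two hydrogens. C6 stands at the other end of the chain and bears three heteroatoms: an unlabelled hydroxyl oxygen, O12 with its hydrogen H12, and N4. N4 is an amino nitrogen with two hydrogens.

B: Stay with O12 and H12. They make a second hydroxyl group on C6, and that puts two hydroxyl groups and one amino group on a single carbon.

A: Yes, and the fourth neighbour of C6 is the chain. The second reaction is `C[C:10](C)=[N:9]O[C:11](=O)[NH2:14]>>C[C:10](C)([N:9]1O[C:11]1=O)[NH2:14]`. C10 is the oxime carbon: it bears two methyl groups and a double bond to N9. N9 is the oxime nitrogen, and its single bond runs to an unlabelled oxygen. That oxygen is joined to C11, the carbon of a carbamate group, which has a double bond to a second unlabelled oxygen. N14 is the amino nitrogen on C11, with two hydrogens.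

B: Back to C6 and N4. Walk me through what changes around them in the first reaction.

A: C6-N4 breaks. N1-N4 forms, and the amino nitrogen is now bonded to the imine nitrogen. O12-H12 breaks and C3-H12 forms: H12 passes from oxygen to the methylene end, which becomes a methyl group. C3-N1 drops to a single bond. C6-O12 rises to a double bond.

B: Count the bonds at N1, at both ends of the drawing.

A: On the left N1 has the double bond to C3 and the single bond to the chain. On the right it has three single bonds: to the methyl carbon C3, to the chain and to N4.

B: Now C6 on the right.

A: C6 keeps the chain and the unlabelled hydroxyl group, no longer bears N4, and is doubly bonded to O12. That is a carboxylic acid group, and it was absent on the left. The product is an open chain with that acid at one end and, at the other, a nitrogen bearing a methyl group and an amino group. The nitrogen-nitrogen bond is new as well.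

B: Now the loop of reacting atoms from O12 round to C6.

A: O12, H12, C3, N1, N4 and C6 form a ring of six atoms at the transition state. Two bonds form, two break and two change in order.

B: Turn to C11 and N14 in the second reaction.

A: C11-N14 breaks and C10-N14 forms: the amino group passes from the carbamate carbon to the oxime carbon. C10-N9 drops to a single bond.

B: And N9 on the right side.

A: C11-N9 forms, and it closes a three-membered ring of N9, the unlabelled oxygen and C11. C11 keeps its double bond to the other oxygen. C10 ends with four single bonds: to the two methyl groups, to N9 and to N14. The ring is new, and the amino group now stands on the carbon attached to the ring.

B: Give me the loop of reacting atoms around C10.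

A: C10, N9, C11 and N14 form a ring of four atoms at the transition state. Two bonds form, one breaks and one changes in order. Every hydrogen stays where it is drawn: six on the methyl groups and two on N14.

B: Lay the two amino groups side by side.

A: Each reactant is an open-chain molecule with four carbons, two nitrogens and two oxygens. In each drawing an amino nitrogen leaves a carbon that bears oxygen and ends on a new partner, and in each a carbon-nitrogen double bond becomes a single bond. The ends differ: the first reaction gives an open-chain acid with a nitrogen-nitrogen bond, the second reaction a three-membered ring and a carbon bearing both an amino group and a ring nitrogen. The first reaction moves a hydrogen between heavy atoms, and the second reaction moves heavy atoms alone. Reading both drawings for what they share, one or more of the bonds that form or break in the first reaction end at a hydrogen atom, in the second reaction none does; both start from one molecule and end as one; the two are paired because their electronic barriers lie within 5.0 kcal/mol, their heavy atoms within three, they share no molecule and are not of one class.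

B: Keep both amino groups in view.

A: All barriers here stand at ωB97M-V/def2-TZVP on geometries from B3LYP-D3(BJ)/def2-SVP in the gas phase; each barrier is counted from the minimum at the reactant end of the path. Zero-point and thermal terms come from a frequency calculation at B3LYP-D3(BJ)/def2-SVP, at 298.15 K. The first reaction's barrier in kcal/mol: electronic energy 67.9; with zero-point energy 65.6; enthalpy 64.3; free energy (harmonic, 1 atm) 67.5; free energy (low modes after Grimme, 1 M) 67.1. From electronic energy to free energy, the second reaction's barrier in kcal/mol reads 63.9 (electronic energy), 63.5 (zero-point energy added), 62.4 (enthalpy), 65.7 (free energy, harmonic, 1 atm), 65.0 (free energy, low modes after Grimme, 1 M).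

B: Both reactants are drawn neutral, and both products too.

A: A move of the standard state from 1 atm to 1 M changes neither free-energy barrier: one species goes in and one saddle point comes out in each reaction. The low modes' treatment after Grimme moves the first reaction's barrier by -0.4 and the second's by -0.7 kcal/mol in the last step, apart from the standard state. In electronic energy the first reaction's barrier is the higher by 4.0 kcal/mol, in free energy (low modes after Grimme, 1 M) by 2.1 kcal/mol: the gap has shrunk by 1.9 kcal/mol. Step by step, the first reaction's barrier less the second's changes by -1.9 with zero-point energy, by -0.2 on the way to enthalpy, by -0.1 on the way to free energy and by +0.3 kcal/mol in the last step: together -1.9 kcal/mol, from +4.0 kcal/mol in electronic energy to +2.1 kcal/mol in free energy (low modes after Grimme, 1 M); a plus raises the first reaction's barrier against the second's. The largest of the four parts is that of zero-point energy; among pairs of this kind (a hydrogen at the changing bonds in one reaction alone; both from one molecule to one) drawn as this one is, computed alike, in which one step leads at all, it is that step in 74 of every 100. Adding zero-point energy moves the first reaction's barrier by -2.3 and the second reaction's by -0.4 kcal/mol: the first reaction's step is the lower by 1.9 kcal/mol.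

B: O12-H12 is the bond of the hydroxyl group on C6, the carbon that also bears N4 on the left of the drawing.

A: The first reaction has ten modes above 2,500 cm-1 in the reactant and nine at the saddle point; the second has eight and eight; in both the first count equals the number of bonds to hydrogen atoms; in the first reaction one bond to hydrogen breaks, O12-H12, and one such mode is missing at the saddle point; in the second reaction none breaks and none is missing. With bonds to hydrogen on one side and everything else on the other, the first reaction's zero-point step has -5.3 from the modes above 2,500 cm-1 and +3.0 kcal/mol from all other modes together, the second's -0.5 and +0.1 kcal/mol: the part of the modes above 2,500 cm-1 is the lower in the first reaction, by 4.8 kcal/mol.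

B: Stay with the hydrogen that moves in the imine.

A: Across our two rearrangements, in this pair, as in 79 of 100 of its kind, the lower zero-point step is that of the reaction with a hydrogen among the atoms whose bonds form or break; here every pair of the kind is counted, whichever step leads, and only the two zero-point steps are compared. Stretches of bonds to hydrogen make up the modes above 2,500 cm-1; the first reaction's saddle point has one such stretch fewer than the reactant, that of the bond to hydrogen that breaks, and that stretch's zero-point energy comes off the barrier; of the 4.8 kcal/mol that the modes above 2,500 cm-1 put between the two zero-point steps, all other modes together take back 2.9 kcal/mol.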